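Begin with the groups at the reacting atoms, in the reaction as you see it drawn: `COC[C@@:3]1(C)[O:2][O:9][O:5][CH2:7]1>>[O:5]=[CH2:7].COC/[C:3](C)=[O+:2]\[O-:9]`. As drawn, from left to right, this step is a cycloreversion of a primary ozonide to a carbonyl oxide and a carbonyl compound. What sits on C3? You find a methyl group and a methoxymethyl group, and the ring adds O2 and C7. And on C7? Two hydrogens, with O5 as its other ring neighbour. The reactant is a five-membered ring of two carbons and three oxygens in a row. Which bonds are gone on the product side? C3-C7 breaks, and O9-O5 breaks. What do you have then? Two separate molecules. One is formaldehyde, built from C7 and O5, and there O5-C7 rises to a double bond. The other is the carbonyl oxide, with the methyl and methoxymethyl groups on C3. There C3-O2 rises to a double bond, O2 bears a formal positive charge, and O9, at the end of the chain, bears a formal negative charge.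

One set of geometries, optimised at B3LYP-D3(BJ)/def2-SVP, serves both levels; a reaction energy is the difference between the separate, relaxed molecules of the two sides; electronic energies in the gas phase are used throughout. This step's reaction energy reads -4.3 kcal/mol at B3LYP/def2-SVP and 0.0 kcal/mol at B3LYP-D3(BJ)/def2-SVP: the reaction energy shifts by +4.3 kcal/mol. Within the class, over 31 counted steps, the shift has a median of +4.4 kcal/mol, eight of ten from +3.4 kcal/mol to +5.3 kcal/mol; this step is among those counted and lies inside that span. For a further step of this class, add 4.4 kcal/mol to the value at B3LYP/def2-SVP, and the result estimates that step's reaction energy at B3LYP-D3(BJ)/def2-SVP, allowing 1.0 kcal/mol, that span's farthest reach from its median; what the margin covers is the shift's spread among the counted steps, not the error of either level. For this step the rule yields -4.3 kcal/mol plus 4.4 kcal/mol, that is 0.1 kcal/mol, against 0.0 kcal/mol at B3LYP-D3(BJ)/def2-SVP; the two values lie 0.1 kcal/mol apart, inside the margin.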